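`C[C:2]#[N+:1][S-:5].CC[CH:7]=[C:9](C)C>>CC[C@@H:7]1[S:5][N:1]=[C:2](C)[C:9]1(C)C`

`N#CC[C:2]#[N+:1][S-:5].CC[CH:7]=[C:9](C)C>>CC[C@H:7]1[S:5][N:1]=[C:2](CC#N)[C:9]1(C)C`

One class holds both reactions shown: taken from left to right as drawn, either one is a 1,3-dipolar cycloaddition of a nitrile sulfide to an alkene.

Same in both: the alkene on the left, where C7 carries an ethyl group and one hydrogen, C9 carries two methyl groups, and C9-C7 is a double bond. Its partner on the left is the nitrile sulfide, a chain of C2, N1 and S5 with a triple bond between C2 and N1, a positive formal charge on N1 and a negative one on S5. The right-hand side is one molecule in each case: a five-membered ring running S5, N1, C2, C9, C7 and back to S5, with no formal charges. New on the right are C2-C9 and S5-C7, so two bonds form. C9-C7 drops to a single bond, and C2-N1 is drawn triple on the left and double on the right. Now the one change. The methyl member has a methyl group on C2; the cyanomethyl member has a cyanomethyl group there, its methylene carbon bonded to C2 and carrying the cyano group. On both sides the varied group sits directly on C2, an atom whose bonds change, and the cyano group stands one atom further off.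

Either member's reaction energy is a difference between the separate, relaxed molecules of the two sides: right-hand side less left-hand side; lower means more negative or less positive, and a lower member is named only where the two differ by more than 1.0 kcal/mol; what is compared throughout is the electronic reaction energy in the gas phase; reactants and products keep the structures optimised at B3LYP-D3(BJ)/def2-SVP, at whichever level their energy is computed.

The reaction energies at B3LYP-D3(BJ)/def2-SVP are -42.0 kcal/mol (the methyl member) and -50.3 kcal/mol (the cyanomethyl member); the two differ by 8.3 kcal/mol, with the cyanomethyl member the lower.

At B3LYP-D3(BJ)/def2-TZVP the reaction energy of the methyl member is -38.4 kcal/mol and that of the cyanomethyl member -46.7 kcal/mol, so that the cyanomethyl member lies 8.3 kcal/mol lower.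

The cyanomethyl member's reaction energy less the methyl member's equals the energy of an exchange on paper, in which the cyanomethyl member's reaction runs forwards and the methyl member's backwards.

The step from B3LYP-D3(BJ)/def2-SVP to B3LYP-D3(BJ)/def2-TZVP changes the reaction energy of the methyl member by +3.6 kcal/mol and that of the cyanomethyl member by +3.6 kcal/mol; the difference is -8.3 kcal/mol both times: unchanged to the tenth.

The count for this class covers 1,143 pairs built from 638 reactions: a pair's difference changes by a median of 0.5 kcal/mol, against 3.6 kcal/mol for a reaction energy alone, both as sizes; in eight pairs out of ten the change is 1.1 kcal/mol or less; a lower member is named at B3LYP-D3(BJ)/def2-SVP in 887 pairs; at B3LYP-D3(BJ)/def2-TZVP that member stays lower in 827, gives way in none, and the call is too close in 60; the pairs counted for the class include this pair.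

If a pair is a new one of this class, no correction is applied: the difference at B3LYP-D3(BJ)/def2-SVP is taken over at B3LYP-D3(BJ)/def2-TZVP, and eight times out of ten that misses by 1.1 kcal/mol or less; the ranking is kept in 827 of 887 ranked pairs; for a single reaction energy the median shift is 3.6 kcal/mol: at least twice a difference's 0.5 kcal/mol; the counts compare one setting with the other and give no verdict on either level.

In this pair the difference is the same to the tenth at both settings, within the rule's 1.1 kcal/mol; and the cyanomethyl member keeps the lower reaction energy from B3LYP-D3(BJ)/def2-SVP to B3LYP-D3(BJ)/def2-TZVP.

How often such an estimate holds was counted on some computed cases of the class; for further cases it may hold less often.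

B3LYP-D3(BJ)/def2-TZVP puts the reaction energies too high: on the same geometries ωB97M-V/def2-TZVP gives -49.9 kcal/mol for the methyl member and -58.9 kcal/mol for the cyanomethyl member.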